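The forecaster's first thought, as I retell it to myself: six atoms should pass through one ring. I check that against the drawing. The reactant is `[CH2:2]=[CH:5][O:9][CH2:4][C:8]#[C:1]c1ccc(C#N)cc1`. The chain runs C2, C5, O9, C4, C8, C1. Join the two ends and the ring has six atoms. Good.

I go through the bonds as drawn. C2-C1 forms. O9-C4 breaks. C5-O9 rises to a double bond, and an aldehyde appears. C4-C8 rises to a double bond. C2-C5 drops to a single bond, and C8-C1 drops from a triple to a double bond. The product is `[CH2:4]=[C:8]=[C:1]([CH2:2][CH:5]=[O:9])c1ccc(C#N)cc1`, an allene that carries the aryl ring on C1.

Now the forecaster's reasoning. The forecaster reasoned that both bond changes would happen in one event. It reasoned that the two partial bonds should therefore be of roughly equal extent. It expected the bond to oxygen to be somewhat more advanced, since it thought the polar bond would let charge separate. The forecaster thought the cyano group on the aryl ring should steady negative charge at the alkyne end, which it expected to bring the barrier down a little. The forecaster argued that the straight alkyne would have to bend, so the barrier should stay in the ordinary range for shifts of this kind. With both partial bonds pictured about midway, the forecaster concluded that the transition state would be central.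

Enough of expectation. I turn to the optimised saddle point. I start with the geometry of the new bond. The structure has a C2-C1 distance of 2.20 Å at the transition state. The forecast of 2.20 Å for C2-C1 was exactly right, which counts as a hit.

Next the bond to oxygen. I want its starting value, and the reactant minimum has an O9-C4 distance of 1.42 Å at the reactant end of the path. At the top of the path I read an O9-C4 distance of 1.79 Å at the transition state. For this distance, the forecast of 1.95 Å for O9-C4 was 0.16 Å too long.

Now the height. A convention is needed here: the level is ωB97M-V/def2-TZVP//B3LYP-D3(BJ)/def2-SVP in the gas phase and the energies are given in electronic energy, unless something else is named; a barrier is counted from the minimum at the reactant end of the path. The climb comes out as a 32.5 kcal/mol barrier in electronic energy above the minimum at the reactant end of the path at ωB97M-V/def2-TZVP//B3LYP-D3(BJ)/def2-SVP in the gas phase. On the energy, the blind forecast of 29.0 kcal/mol for the barrier in electronic energy above the minimum at the reactant end of the path at ωB97M-V/def2-TZVP//B3LYP-D3(BJ)/def2-SVP in the gas phase was 3.5 kcal/mol too low.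

What remains is where the saddle point lies on the path. I need a measure for that: by bond order is meant the Wiberg bond order in the IAO basis, by charge the IAO charge, at B3LYP-D3(BJ)/def2-SVP. For the new bond, C2-C1 has made 35% of its change in bond order at the transition state. For the bond to oxygen, O9-C4 has made 45% of its change in bond order. On average the two forming and breaking bonds stand at 40% of their change in bond order. As to the position, the blind forecast that the transition state would be central does not hold: the saddle point is early.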